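The structures of `c1(ccc2ncsc2c1)C(=O)N[C@@H]1C[N:3](CC#CCCC)CC1.[CH3:2][Br:9]>>CCCC#CC[N@@+:3]1([CH3:2])CC[C@H](NC(=O)c2ccc3ncsc3c2)C1.[Br-:9]` place N3 in a saturated ring, where two ring methylene groups are among its neighbours, and its third substituent is a methylene group joined to a carbon-carbon triple bond. An amide nitrogen sits on a ring carbon one methylene removed from N3. C2 carries three hydrogens and Br9. In the products N3 bears four carbon groups and a formal positive charge, and it is drawn with a defined configuration; Br9 stands apart as an anion. N3-C2 forms and C2-Br9 breaks.

The drawing shows an SN2 attack on an alkyl halide by a tertiary amine.

How high is the barrier of this step? Does that figure stay put when the kind of energy changes, and when the count begins elsewhere?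

Counting starts at the separated molecules, in gas-phase electronic energy, unless said otherwise. Coordinates and energies come from OrbMol v2, which is a neural network potential. For the saddle point of this step, the calculation reports a barrier that comes to 16.2 kcal/mol in electronic energy above the isolated molecules. The path began from one starting conformer.

The next question concerns the kind of energy. The treatment of low modes after Grimme places the entropy of each vibration between that of a harmonic oscillator and that of a free rotor, closer to the rotor the softer the vibration, while zero-point energy and enthalpy stay harmonic. With that treatment the same saddle point carries a barrier that comes to 30.5 kcal/mol in free energy (Grimme's treatment of low modes, at 298 K and 1 atm) above the separated molecules. Between the two kinds, free energy instead of electronic energy raises the barrier measured from the separate molecules by 14.3 kcal/mol.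

From where, then, is the barrier counted? For two partners there are two zeros. The step also carries a barrier that comes to 23.4 kcal/mol in electronic energy above the complex of both partners. The electronic barrier is 7.2 kcal/mol higher from the complex of both partners than from the separated molecules. The free-energy counterpart on that zero is a barrier that comes to 25.5 kcal/mol in free energy above the complex of both partners. The potential mimics ωB97M-V/def2-TZVPD.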